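Trace the reaction `CC[N:4]=[N+:5]=[N-:3].Fc1cccc([C:6]#[CH:1])c1>>CC[n:4]1[n:5][n:3][cH:1][c:6]1-c1cccc(F)c1` along its path, and state where its transition state lies and how high it stands.

On the left stands the azide, a chain of three nitrogens. N4 carries the ethyl group, N5 is the central atom with the formal positive charge, and N3 is the terminal atom with the formal negative charge. Beside it stands the alkyne. C1 is the terminal carbon and bears one hydrogen, while C6 carries a benzene ring with a fluorine atom in a meta position. N4 and N3 are the two ends of the chain, and C6 and C1 are the two ends of the triple bond, so each end of one molecule can be paired with an end of the other.

As drawn, from left to right, this step is a 1,3-dipolar cycloaddition of an azide to an alkyne.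

Reading across the arrow, two bonds form: N4-C6 and N3-C1. The drawn product holds a ring of five atoms, three nitrogens and two carbons. N4-N5, N5-N3 and C6-C1 lie inside it. The ethyl group and the fluorophenyl group stand on neighbouring ring atoms, N4 and C6, and C1 keeps its hydrogen. N5 forms no new bond and stands in the ring between N4 and N3.

For the numbers that come, energies are given in electronic energy at B3LYP-D3(BJ)/def2-SVP in the gas phase and a barrier is counted from the complex of the two partners, unless something else is named. Throughout, by bond order is meant the Wiberg bond order in the IAO basis, by charge the IAO charge.

The atoms to read on the climb are N4 and C6 as one pair, N3 and C1 as the other. In the calculation, 25% of the way along the stretch of the path in which the bonds change, the electronic energy at B3LYP-D3(BJ)/def2-SVP in the gas phase lies 19.0 kcal/mol above the complex of the two partners; N4-C6 measures 2.26 Å (bond order 0.21), N3-C1 measures 2.18 Å (0.27).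

Where does the transition state lie? The transition state lies at 29% of the stretch of the path in which the bonds change.

What do the same two pairs of atoms show there? Along the computed path, 29% of the way along the stretch of the path in which the bonds change, the electronic energy at B3LYP-D3(BJ)/def2-SVP in the gas phase lies 19.2 kcal/mol above the complex of the two partners; N4-C6 measures 2.23 Å (bond order 0.25), N3-C1 measures 2.13 Å (0.33).

How high does the transition state stand? The calculation finds a 19.2 kcal/mol barrier in electronic energy above the complex of the two partners at B3LYP-D3(BJ)/def2-SVP in the gas phase, alongside a 22.8 kcal/mol barrier in electronic energy above the complex of the two partners at ωB97M-V/def2-TZVP//B3LYP-D3(BJ)/def2-SVP in the gas phase.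

How far have the two forming bonds come at that point? At the transition state the two forming bonds stand, on average, at 22% of their change in bond order; under 40% counts as early and over 60% as late, so it is early; the per cent of the stretch measures something else, the place on the way.

The path has a single stage.

The computed path shows N4 with C6 and N3 with C1 once more on the far side of the saddle point. Then 97% of the way along the stretch of the path in which the bonds change, the electronic energy at B3LYP-D3(BJ)/def2-SVP in the gas phase lies 54.1 kcal/mol below the complex of the two partners; N4-C6 measures 1.47 Å (bond order 1.14), N3-C1 measures 1.39 Å (1.29). The path goes on beyond the point at 97% of that stretch: the energy there is still 13.2 kcal/mol above the minimum at the product end of the path. The calculation gives a reaction energy of -67.3 kcal/mol in electronic energy between the minima at the two ends of the path at B3LYP-D3(BJ)/def2-SVP in the gas phase.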